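The difluoromethyl member is drawn as `FC(F)C[C:6]#[CH:9].Cl[B:4](Cl)[Cl:5]>>FC(F)C/[C:6](=[CH:9]/[B:4](Cl)Cl)[Cl:5]`, and the fluoro member as `FC[C:6]#[CH:9].Cl[B:4](Cl)[Cl:5]>>FC/[C:6](=[CH:9]/[B:4](Cl)Cl)[Cl:5]`. The pair shown is made of two reactions of a single class: from left to right as drawn, a haloboration of an alkyne, boron and the halogen adding to one side over four centres each time.

The difluoromethyl member and the fluoro member share the same four reacting atoms: the alkyne carbons C6 and C9, boron B4, and chlorine Cl5. The left-hand side of each reaction holds two molecules: a terminal alkyne, with its hydrogen on C9, and boron trichloride. The right-hand side holds one molecule, an alkene in which C9 carries a dichloroboryl group and C6 carries a chlorine atom. The new bonds on the right-hand side are C9-B4 and C6-Cl5, and the bond that is gone is B4-Cl5. C9-C6 is drawn triple on the left-hand side and double on the right-hand side. The one group that is changed stands on the methylene carbon bonded to C6: the difluoromethyl member has a difluoromethyl group there, and the fluoro member a fluorine atom. That methylene carbon lies between the changed group and C6 on both sides of each reaction, so the group stands on none of the atoms whose bonds change and next to none of them.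

A difference of 1.0 kcal/mol or less is too close to call; above that, the lower reaction energy is the more negative or less positive one; neither the level nor the medium changes: each number is a reaction energy at B3LYP-D3(BJ)/def2-SVP in the gas phase; for both members the reaction energy is taken between the separate, relaxed molecules of the two sides, right-hand side less left-hand side; structures are not part of the comparison: reactants and products are those of B3LYP-D3(BJ)/def2-SVP, and so are the harmonic frequencies; free energy is meant at 298.15 K, with each molecule as an ideal gas at 1 atm; where two molecules become one, the free motion of two is traded for vibration in one, and the entropy so lost puts the reaction energy in free energy above the electronic one. The difluoromethyl member has a reaction energy of -23.1 kcal/mol in electronic energy, the fluoro member one of -26.2 kcal/mol; the difference comes to 3.1 kcal/mol, and the lower value belongs to the fluoro member. In free energy the reaction energy of the difluoromethyl member is -9.6 kcal/mol and that of the fluoro member -12.5 kcal/mol; the two differ by 2.9 kcal/mol, with the fluoro member the lower. On paper, the fluoro member's reaction forwards and the difluoromethyl member's backwards add up to an exchange, whose energy is the fluoro member's reaction energy less the difluoromethyl member's. The difluoromethyl member's reaction energy shifts by +13.5 kcal/mol between electronic energy and free energy; the fluoro member's shifts by +13.7 kcal/mol; the difference reads -3.1 kcal/mol in electronic energy and -2.9 kcal/mol in free energy and so changes by 0.2 kcal/mol. For this class the count runs over 33 pairs, which draw on 38 reactions: by size, reaction energies shift by 13.7 kcal/mol in the median and differences change by 0.3 kcal/mol; eight in ten differences change by no more than 0.9 kcal/mol; for the 23 pairs that can be ranked in electronic energy, the ranking in free energy is the same in 22, reversed in none and too close to call in 1; this pair was itself counted. Given a further pair from this class, take the difference as it stands in electronic energy and use that value in free energy: eight pairs out of ten stay within 0.9 kcal/mol; the lower member stays the lower in 22 of 23 pairs that can be ranked; the 0.3 kcal/mol of a difference compares with 13.7 kcal/mol for a reaction energy on its own: at least double; agreement between the two settings is counted; the accuracy of the harmonic treatment is a separate matter. Carried over unchanged, this pair's difference would be off by 0.2 kcal/mol, within the 0.9 kcal/mol allowed; and the fluoro member keeps the lower reaction energy from electronic energy to free energy.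

How often such an estimate holds was counted on some computed cases of the class; for further cases it may hold less often.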